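Bonds to make in `COc1cccc([N:5]=[N+:6]=[N-:4])c1.N#C[C:3](C#N)=[CH2:9]>>COc1cccc([N:5]2[N:6]=[N:4][C:3](C#N)(C#N)[CH2:9]2)c1`: N5-C9 and N4-C3. Those two form, and no bond is drawn as breaking. C9-C3 drops to a single bond, and so does N5-N6.

Who is who, for later. In the azide `COc1cccc([N:5]=[N+:6]=[N-:4])c1`, N5 is the nitrogen on the benzene ring, N6 is the middle nitrogen and N4 is the terminal one. A methoxy group stands meta to N5 on that ring. As drawn, the azide carries a formal plus on N6 and a formal minus on N4, and the product has no formal charges. In the alkene `N#C[C:3](C#N)=[CH2:9]`, C9 is the methylene end and C3 carries both cyano groups. So N5 bonds to the methylene end and N4 bonds to the carbon with the two cyano groups.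

The drawn product holds a five-membered ring of three nitrogens and two carbons. The middle nitrogen N6 gets no new partner: it ends up between N5 and N4. C9 keeps its two hydrogens, C3 keeps both cyano groups, and the benzene ring hangs off the new ring at N5.

As drawn, from left to right, this step is a 1,3-dipolar cycloaddition of an azide to an alkene.

Conventions for these notes: here the level is B3LYP-D3(BJ)/def2-SVP in the gas phase, energies are told in electronic energy and a barrier is measured from the complex of the two partners, save where something else is named. Also, bond orders are Wiberg bond orders in the IAO basis.

Where do N5 and N4 stand against C9 and C3 at the start of the stretch? In the calculation, 1% into the stretch of the path in which the bonds change, the electronic energy at B3LYP-D3(BJ)/def2-SVP in the gas phase stands at 7.3 kcal/mol above the complex of the two partners; N5-C9 is 2.47 Å long (bond order 0.08), N4-C3 is 2.90 Å long (0.02).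

How high is the top of the climb? The transition state carries an 18.6 kcal/mol barrier at B3LYP-D3(BJ)/def2-SVP in the gas phase, in electronic energy, above the complex of the two partners. Right beside it stands a 21.9 kcal/mol barrier at ωB97M-V/def2-TZVP//B3LYP-D3(BJ)/def2-SVP in the gas phase, in electronic energy, above the complex of the two partners.

Where does that transition state lie on the way? On the computed path, 47% of the stretch of the path in which the bonds change lies before the transition state.

And how far have the two forming bonds got there in bond order? The two forming bonds have made 37% of their change in bond order at the transition state, on average: by that measure (under 40% early, over 60% late) it is early; where it lies on the way, in per cent of the stretch, is another measure. The path runs in one stage.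

What do N5-C9 and N4-C3 look like at the midpoint of the stretch? 50% into the stretch of the path in which the bonds change, the electronic energy at B3LYP-D3(BJ)/def2-SVP in the gas phase stands at 18.4 kcal/mol above the complex of the two partners; N5-C9 is 1.87 Å long (bond order 0.53), N4-C3 is 2.36 Å long (0.27).

The path goes on beyond the point at 50% of that stretch: the energy there is still 26.4 kcal/mol above the minimum at the product end of the path. The whole step comes with a reaction energy of -8.0 kcal/mol at B3LYP-D3(BJ)/def2-SVP in the gas phase, in electronic energy, between the minima at the two ends of the path.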